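How far along its path does the saddle point of this step lie, and where does that stand among steps of its kind?

Begin at the reactant end of the path, before any bond has started to change, with the reaction as drawn: `C[CH:4]=[N+:9]=[N-:2].CC(C)N(C)[C:3]#[N:7]>>CC(C)N(C)[C:3]1=[N:7][N:2]=[N:9][C@@H:4]1C`.

The step drawn here, read from left to right, is a 1,3-dipolar cycloaddition of a diazo compound to a nitrile.

Take the left side one molecule at a time. The diazo compound is `C[CH:4]=[N+:9]=[N-:2]`. Its reacting atoms make a chain: C4, then N9, then N2. C4 is joined to N9 by a double bond, and N9 is joined to N2 by another double bond. N9, in the middle, is drawn with a formal plus charge, and N2, at the end of the chain, with a formal minus charge. C4 bears a methyl group and one hydrogen. N2 bears no group at all.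

The nitrile is `CC(C)N(C)[C:3]#[N:7]`. Here C3 is joined to N7 by a triple bond, and N7 stands at the end of the molecule with no group on it. The remaining bond of C3 goes to an amino nitrogen, which stands right next to the reacting atoms and carries one methyl group and one isopropyl group.

Now the right side, `CC(C)N(C)[C:3]1=[N:7][N:2]=[N:9][C@@H:4]1C`. Two bonds form: C4-C3 joins the carbon of the diazo compound to the carbon of the nitrile, and N2-N7 joins the two end nitrogens. No bond breaks. C4-N9 drops to a single bond. C3-N7 is drawn triple on the left and double on the right. N9-N2 is drawn double on both sides. The formal charges of the left side are gone from the drawn product.

Walk around the product's ring: C3, N7, N2, N9, C4, and back to C3. Three neighbouring ring atoms are nitrogens, and they bear no groups. C3 still bears the amino nitrogen with its methyl and isopropyl groups. C4 still bears its methyl group and its hydrogen, and it is drawn with a defined configuration.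

At the saddle point the reacting atoms C4, C3, N7, N2 and N9 form a ring of five atoms.

Energies are electronic, at B3LYP-D3(BJ)/def2-SVP in the gas phase, counted from the complex of the two partners; how far a bond has come means the share made of its change in Wiberg bond order between the path's two ends.

23.9 kcal/mol up to the saddle point, -16.4 kcal/mol from end to end of the path.

The saddle point has C4-C3 at 2.07 Å (bond order 0.39) and N2-N7 at 2.32 Å (bond order 0.26).

32%: so far, on the mean, the two forming bonds have come at the saddle point; over 61 steps of the class, computed alike, the median is 33%, and the middle eight tenths run from 29% to 38%: this step lies inside that span.

Of these steps the half with a reaction energy of -9.4 kcal/mol or under has its saddle points at a median of 31%, the other half at 36%: in this class the bonds have come less far at the saddle points of the more downhill steps; this step is of the more downhill half.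

Beside two other classes computed alike, from the most downhill on, each with its median reaction energy and the median of how far the bonds have come at its saddle points: a 1,3-dipolar cycloaddition of an azimine to an alkyne, 417 steps: -50.3 kcal/mol, 30%; this step's class, 61 steps: -9.4 kcal/mol, 33%; a four-centre beta-elimination of a 2-substituted ethylsilane, 117 steps: -7.2 kcal/mol, 54%.

In 57 of every 100 steps of this step's class the bond that stands in C4-C3's place is further along at the saddle point than the one in N2-N7's, in 0 the other way round; in 43 the two are level or no call can be made; in this step C4-C3 is the further along.

A next step of this step's class has 5 points to allow for around the class's median: eight of ten or more of its steps keep within that; less far the more downhill that next step is.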